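`[CoH:5]<-1(<-[P:3](C)(C)c2ccccc2)(<-[C-]#[O+])(<-[CH2:1]=[CH:2]1CN1C(CS/C1=N\c1c(c2CCCCc2s1)C(=O)OCC)=O)<-[C-]#[O+]`

What stays the same on both sides of the step is the tail on C2: a methylene leads to the ring nitrogen of a five-membered thiazolidinone, and its imine nitrogen carries a thiophene ring with an ethyl ester, fused to a six-membered carbocycle. You asked where H5 goes, and here is the step, from a cobalt alkene hydride to a cobalt alkyl: `[CoH:5]<-1(<-[P:3](C)(C)c2ccccc2)(<-[C-]#[O+])(<-[CH2:1]=[CH:2]1CN1C(CS/C1=N\c1c(c2CCCCc2s1)C(=O)OCC)=O)<-[C-]#[O+]>>[Co:5](<-[C-]#[O+])([CH2:1][CH2:2]CN1/C(SCC1=O)=N/c1c(C(=O)OCC)c2CCCCc2s1)(<-[C-]#[O+])<-[P:3](C)(C)c1ccccc1`.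

The drawing shows an insertion of an alkene into a cobalt-hydrogen bond that gives the linear alkyl. Read the metal first: at the start Co5 carries dimethylphenylphosphine and two carbon monoxide ligands. A neural network potential named OrbMol v2 produced coordinates and energies; OrbMol v2 approximates ωB97M-V/def2-TZVPD, and a small network trained at that level on like steps corrected both geometries and energies. In the starting drawing C1 and C2 form the alkene held side-on by Co5, and H5 sits on Co5; in the final drawing C1 is bonded to Co5 and the former H5 sits on C2. The atoms to follow are H5, C1 and C2. C2-H5 forms, and Co5-H5 and Co5-C2 pass into an agostic contact. At the end H5 and C2 are held by Co5 in an agostic contact that is not drawn.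

The drawing leaves several questions open. How does the alkene sit against the Co5-H5 bond? The alkene starts turned across the bond from Co5 to H5 and has not fully lined up at the transition state. Where does P3 stand relative to H5? On Co5, P3 starts opposite H5, and at the end it stands beside H5. How many ligand arrangements are in play, which reactive group takes part, and which spin state holds? One arrangement of the ligands was computed, and no other reactive group of the molecule was tested. All three points were calculated with paired spins, as a singlet.

Now the shape. How far has H5 travelled at the transition state? Co5-H5 goes from 1.46 Å through 1.49 Å at the transition state to 1.70 Å, and C2-H5 moves from 1.58 Å in the transition structure to 1.18 Å at the end. Does C2 let go of the metal early? Co5-C2 is 2.07 Å at the start, 2.07 Å in the transition state and 2.18 Å at the end. How does the alkene unit respond? C2-C1 is 1.40 Å at the start, 1.42 Å at the saddle and 1.49 Å at the end, and Co5-C1 is 2.03 Å in the transition structure and 1.96 Å at the end. The geometry around the moving hydrogen completes the picture: the angle Co5-H5-C2 is 85° in the transition state, and the angle C1-Co5-H5 measures 84° at the saddle.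

What does all this cost? The measure is gas-phase electronic energy, from the starting form. The forward climb takes an 8.2 kcal/mol barrier. The barrier rests on one initial conformer. Counted from the start, the final form is 2.0 kcal/mol higher, which leaves an activation barrier of 6.2 kcal/mol for the way back. Zero-point energy is left out of the electronic energies, and a hydrogen moves in this step. This is a single step of the cycle, from a complex treated as formed. The calculation did not choose which carbon ends on cobalt; the drawing set it.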